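What happens to this vinyl carbonate when the peracid meets it, and what margin should I keep on the barrier of such a step?

Start from the drawing: `COC(=O)O[CH:3]=[CH2:2].N#Cc1cccc([C:7](=[O:1])[O:4][OH:9])c1>>COC(=O)O[C@H:3]1[CH2:2][O:9]1.N#Cc1cccc([C:7]([OH:1])=[O:4])c1`. As drawn, from left to right, this step is an epoxidation of an alkene by a peracid (the Prilezhaev reaction).

The alkene is `[CH2:2]=[CH:3]OC(=O)OC`. Its double bond joins C3 and C2. C2 is a methylene end with two hydrogens and no further group. C3 carries one hydrogen and one oxygen, and that oxygen links it to a carbonyl carbon whose remaining single-bonded oxygen bears a methyl group, so the alkene is a methyl vinyl carbonate.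

The oxidant is `N#Cc1cccc([C:7](=[O:1])[O:4][OH:9])c1`, a benzene ring with a cyano group and a peracid group meta to each other. The ring is bonded to C7. C7 carries the carbonyl oxygen O1 and the single-bonded O4, O4 is bonded to O9, and O9 holds the hydrogen H9. O9 stands at the end of this chain, two bonds from C7.

Now the bonds. Eight of them change between the two sides of the arrow: three form, two break and three change order. O9 gives up both its neighbours: O9-O4 breaks and O9-H9 breaks. It takes two new partners from the alkene: C2-O9 forms and C3-O9 forms, and C2-C3 drops to a single bond. H9 passes to the carbonyl oxygen, where H9-O1 is a new bond. C7-O1 drops to a single bond, and O4-C7 rises to a double bond.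

The new feature on the right is the three-membered ring of C2, C3 and O9 in `COC(=O)O[C@H:3]1[CH2:2][O:9]1`, with the carbonate still on C3. The peracid has become the carboxylic acid `N#Cc1cccc([C:7](=[O:4])[OH:1])c1`, whose hydroxyl hydrogen is the former H9 on O1.

B3LYP-D3(BJ)/def2-SVP for energies, geometries and harmonic frequencies alike, ideal gases at 298.15 K and 1 atm each; in this class two molecules meet at the saddle point, and barriers count from the separated molecules. From electronic to Gibbs free energy a barrier adds three changes: zero-point energy, thermal enthalpy, and entropy times minus the temperature. In electronic energy 11.2 kcal/mol, in free energy 23.2 kcal/mol: this reaction's correction comes to +12.0 kcal/mol. Two molecules become one unit at the saddle point, so free motion turns into vibration: the entropy term alone comes to +12.0 kcal/mol. In the 177 reactions counted for this class the median correction is +10.8 kcal/mol, four in five from +10.2 kcal/mol to +11.8 kcal/mol; here it lies over that range. For a further reaction of the class: its electronic barrier plus 10.8 kcal/mol, margin 1.0 kcal/mol: enough in at least four of five counted reactions. Here: 11.2 kcal/mol plus 10.8 kcal/mol makes 22.0 kcal/mol, against 23.2 kcal/mol computed: 1.2 kcal/mol apart, outside the margin.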